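Start with what is drawn. The reactant `C[C:9]1=[C:1](N)N[C:7](N)=[N:6]C1` is a six-membered ring. C9 carries a methyl group and is double-bonded to C1, which carries an amino group. C1 is linked through a ring nitrogen bearing a hydrogen to C7, which has an amino group of its own and is double-bonded to N6. A methylene group joins N6 back to C9. The two double bonds therefore face each other across the ring.

In the product `C[C:9]12C[N:6]1[C:7]1(N)N[C:1]12N` two new bonds appear: C7-C1 forms and C9-N6 forms. C1-C9 drops to a single bond, and C7-N6 drops to a single bond as well. The four reacting atoms make a four-membered ring. The methylene group now bridges C9 and N6 in a three-membered ring, and the ring nitrogen bridges C1 and C7 in another.

What would one expect from these drawings alone? The forecaster reasoned that such a cage of small rings should be costly to build. It reasoned that joining two double bonds face to face should get no help from the orbitals. From both points it expected a barrier beyond ordinary thermal reach, and it expected a transition state close to the product in geometry. On the sequence, the forecaster argued that C7 should be the site most open to attack. It mistakenly thought the amino group on C1, which in fact makes C9 rather than C1 the nucleophilic carbon, could push electrons into a bond from C1 to C7. The forecaster reasoned that this would leave C9 short of electrons and N6 with a surplus, so that these two would close afterwards. It judged that joining C9 to N6 at the outset would mean joining two nucleophilic centres. The forecaster concluded that the second closure would come as a separate phase past the summit, so that the path would show two phases.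

Now the path itself. Two conventions are needed: barriers are counted from the minimum at the reactant end of the path; unless something else is named they are given in electronic energy, in the gas phase, at B3LYP-D3(BJ)/def2-SVP, and by bond order is meant the Wiberg bond order in the IAO basis, by charge the IAO charge.

Where do the four atoms stand at the start of the stretch in which the bonds change, and what has been paid by then? The calculation gives this answer: 2% into the stretch of the path in which the bonds change, the electronic energy at B3LYP-D3(BJ)/def2-SVP in the gas phase stands at 66.8 kcal/mol above the minimum at the reactant end of the path; C7-C1 is 2.23 Å long (bond order 0.01), C9-N6 is 2.00 Å long (0.12).

The next thing to watch is the pair of new bonds at the top of the profile. There, 75% into that stretch the energy stands at 105.8 kcal/mol; C7-C1 is 1.86 Å long (bond order 0.50), C9-N6 is 1.52 Å long (0.86). The climb comes out of the calculation as a 105.8 kcal/mol barrier in electronic energy above the minimum at the reactant end of the path at B3LYP-D3(BJ)/def2-SVP in the gas phase. On the same geometries the second method gives a 100.3 kcal/mol barrier in electronic energy above the minimum at the reactant end of the path at ωB97M-V/def2-TZVP//B3LYP-D3(BJ)/def2-SVP in the gas phase.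

On the height, the blind forecast of 65.0 kcal/mol for the barrier in electronic energy above the minimum at the reactant end of the path at B3LYP-D3(BJ)/def2-SVP in the gas phase came out 40.8 kcal/mol too low.

On where the summit lies, the blind forecast that the transition state would be late holds: judged by how far the bond changes have come, the transition state is late.

On the sequence of the two closures, the forecast that C7-C1 would change before C9-N6 along the path does not hold: along the path C7-C1 lags behind C9-N6.

On the outline of the profile, the forecast that the path would run in two stages does not hold: the path runs in one stage.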